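The groups at the reacting atoms can be read straight from the labelled reaction: `c1ccc(Oc2ccc[n:8][c:2]2[N:1]=[N+:9]=[N-:4])cc1>>c1ccc(Oc2ccc[n:8]3[n:4][n:9][n:1][c:2]23)cc1`. As drawn, from left to right, this step is an azide-tetrazole ring closure.

The reactant is a pyridine with two neighbouring substituents. C2, the ring carbon next to the ring nitrogen N8, carries the azide group through N1. The ring carbon on the other side of C2 carries a phenoxy group, whose oxygen joins the pyridine ring to an unsubstituted phenyl ring. N8 itself carries no substituent in the reactant: it is bonded to C2 and to a ring carbon that bears hydrogen alone. The three ring carbons between N8 and the phenoxy-bearing carbon all bear hydrogen alone. The azide chain runs N1, N9, N4. As drawn, N1 is the nitrogen bonded to C2, N9 is the central nitrogen with a formal positive charge, and N4 is the terminal nitrogen with a formal negative charge. The product as drawn carries no formal charges.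

The step joins the free end of the azide chain to the ring nitrogen. N8-N4 forms, and it is the one new bond of the step. It closes a ring of five atoms, N8, N4, N9, N1 and C2: four nitrogens and one carbon. That ring shares C2 and N8 with the six-membered ring of the pyridine, and N8 now has three ring bonds. As drawn, no bond breaks: every atom of the azide chain stays attached in the product. C2-N1 gains double-bond character, from a single bond in the reactant as drawn to a bond within the new ring. N9-N4 remains as a link between two atoms of the new ring, and what becomes of its bond order is left open by the drawings. The phenoxy group stays on the same ring carbon, now next to the fusion carbon C2, and the phenyl ring stays as drawn. No atom joins or leaves, and reactant and product are isomers.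

The drawings give the two ends of the step; the path between them belongs to the calculation, which followed it from the saddle point down to both ends.

Counted from the minimum at the reactant end of the path, the energies are electronic, at B3LYP-D3(BJ)/def2-SVP in the gas phase; how far a bond has come is measured by the share made of its change in Wiberg bond order from end to end of the path. The barrier comes to 20.6 kcal/mol, the reaction energy to +1.4 kcal/mol. The saddle point has N8-N4 at 1.98 Å (bond order 0.45). The 382 steps of its class, computed alike, have a median of 36% for how far the forming bond has come at the saddle point, and eight of ten lie between 23% and 39%; here it is 37%: this step lies inside that span. These steps split at their median reaction energy, +0.9 kcal/mol: the half with the lower reaction energies has its saddle points at a median of 25%, the other half at 38%: in this class the bonds have come less far at the saddle points of the steps with the lower reaction energies; this step is of the half with the higher reaction energies. Beside two other classes computed alike, from the most downhill on, each with its median reaction energy and the median of how far the bonds have come at its saddle points: a 1,3-dipolar cycloaddition of a nitrile sulfide to an alkyne, 205 steps: -75.4 kcal/mol, 18%; a four-electron ring opening of a 2H-oxete, 209 steps: -27.6 kcal/mol, 48%; this step's class, 382 steps: +0.9 kcal/mol, 36%. In this step's class the bonds have come within 13 points of the class's median in eight of ten or more of the steps: so much to allow for on a next step of the class; less far the lower that next step's reaction energy. On the same geometries the more reliable ωB97M-V/def2-TZVP gives this step a reaction energy of -4.2 kcal/mol. In electronic energy the step is therefore downhill, not uphill. At ωB97M-V/def2-TZVP the median reaction energy for this step's class would be about -5 kcal/mol in place of +0.9 kcal/mol, so over half of the steps counted for it are downhill, not uphill. At ωB97M-V/def2-TZVP the median reaction energy for the 1,3-dipolar cycloaddition of a nitrile sulfide to an alkyne would be about -83 kcal/mol in place of -75.4 kcal/mol.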